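What sits at the reacting atoms can be read off the reactant, `CCOc1cc[c:6](-[c:5]2[n:2][o:7][c:1](=O)[o:8]2)cn1`. C6 is a carbon of a pyridine ring, and both of its ring neighbours carry a hydrogen. On one side, a single such carbon separates C6 from the ring nitrogen. An ethoxy group stands on the ring carbon opposite C6, and that carbon is bonded to the ring nitrogen. C5 is the partner of C6 across the bond that links the two rings. C5 belongs to a five-membered ring, and going round it the atoms run C5, N2, O7, C1, O8 and back to C5. N2 carries no group of its own, only its two ring neighbours. C1 stands between the two ring oxygens and bears a carbonyl oxygen outside the ring, an atom with no label in the drawing.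

The whole step as drawn is `CCOc1cc[c:6](-[c:5]2[n:2][o:7][c:1](=O)[o:8]2)cn1>>CCOc1cc[c:6]([N:2]=[C:5]=[O:8])cn1.O=[C:1]=[O:7]`.

The step drawn here, read from left to right, is a loss of carbon dioxide from a dioxazolone to an isocyanate (the Lossen type).

Now the bonds, one at a time. C6-N2 forms, a new bond from the pyridine carbon to the nitrogen of the five-membered ring. C6-C5 breaks. N2-O7 breaks, and C1-O8 breaks as well. That makes one bond formed and three broken, and the five-membered ring is gone on the right-hand side. C5-O8 rises to a double bond, and O7-C1 rises to a double bond. The pyridine ring has C5 as its partner at C6 on the left and N2 on the right. In the isocyanate `CCOc1cc[c:6]([N:2]=[C:5]=[O:8])cn1` the chain runs from C6 to N2 to C5 to O8, with C5 in the middle, bonded to N2 and O8 and to nothing else. The other product, `O=[C:1]=[O:7]`, is made of C1, O7 and the unlabelled carbonyl oxygen, with C1 in the middle. The ethoxy group and the pyridine ring stand unchanged on both sides of the arrow, and the ring nitrogen stays where it was. All of these changes are drawn in the same step, with no intermediate between the two sides.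

Counted from the minimum at the reactant end of the path, the energies are electronic, at B3LYP-D3(BJ)/def2-SVP in the gas phase; how far a bond has come is measured by the share made of its change in Wiberg bond order from end to end of the path.

The step has a barrier of 40.9 kcal/mol and a reaction energy of -44.6 kcal/mol.

The saddle point has C6-N2 at 2.13 Å (bond order 0.19), C6-C5 at 1.51 Å (bond order 0.87), N2-O7 at 1.95 Å (bond order 0.34) and C1-O8 at 2.06 Å (bond order 0.23).

The 255 steps of its class, computed alike, have a median of 45% for how far the four forming and breaking bonds have come at the saddle point, and eight of ten lie between 44% and 46%; here it is 44% on the mean: this step lies at the lower edge of that span, within a point of its end.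

Up to a reaction energy of -46.1 kcal/mol, their median, these steps make up the more downhill half, with saddle points at a median of 45%; the other half at 45%: within a point of each other: in this class the two halves do not part; this step is of the less downhill half.

Three classes computed alike, in the order of their median reaction energies, each with that median and with the median of how far the bonds have come at its saddle points: this step's class, 255 steps: -46.1 kcal/mol, 45%; a 6 pi electrocyclic ring closure, 176 steps: -22.7 kcal/mol, 40%; a ring opening of an aziridine to an azomethine ylide, 51 steps: -1.2 kcal/mol, 58%.

A next step of this step's class has one point to allow for around the class's median: eight of ten or more of its steps keep within that. At the more reliable ωB97M-V/def2-TZVP the median reaction energy for the ring opening of an aziridine to an azomethine ylide would be about +7 kcal/mol in place of -1.2 kcal/mol, so over half of the steps counted for it are uphill, not downhill.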